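`Clc1cccc([N:4]=[N+:9]=[N-:5])c1.C[C:8](C=O)=[CH2:1]`

The ring of atoms in which the bonds change has five members in the transition state: N4, N9 and N5 from the azide, C8 and C1 from the alkene. The step as drawn is `Clc1cccc([N:4]=[N+:9]=[N-:5])c1.C[C:8](C=O)=[CH2:1]>>C[C@@:8]1(C=O)[N:4](c2cccc(Cl)c2)[N:9]=[N:5][CH2:1]1`. The step drawn here, read from left to right, is a 1,3-dipolar cycloaddition of an azide to an alkene.

In the azide `[N-:5]=[N+:9]=[N:4]c1cccc(Cl)c1`, N4 is the nitrogen bonded to the benzene ring, which bears a chlorine in the meta position. N9 is the central nitrogen with the formal positive charge, and N5 is the terminal nitrogen with the formal negative charge. In `[CH2:1]=[C:8](C)C=O`, C8 carries a methyl group and an aldehyde group and is doubly bonded to C1, a methylene end. The drawing demands two new bonds, N4-C8 and N5-C1. C8-C1 drops to a single bond, and N4-N9 drops to a single bond. In the product `C[C@:8]1(C=O)[CH2:1][N:5]=[N:9][N:4]1c1cccc(Cl)c1` the five atoms form a closed ring: N4 keeps its aryl group, N9 and N5 are joined by a double bond, C1 is a ring methylene bonded to N5, and C8 holds the methyl and aldehyde groups as well as its bonds to N4 and C1. In the transition state the aldehyde group is s-trans: its oxygen lies on the side of its bond to C8 away from the double bond C8-C1.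

For the energies, unless something else is named, barriers are counted from the complex of the two partners and given in electronic energy, in the gas phase, at B3LYP-D3(BJ)/def2-SVP. For the bonds, by bond order is meant the Wiberg bond order in the IAO basis. The path is now read from the reactant end towards the product end. The atoms to look at are N4 and C8, and N5 and C1. At 26% of the stretch of the path in which the bonds change, the electronic energy at B3LYP-D3(BJ)/def2-SVP in the gas phase is 15.8 kcal/mol above the complex of the two partners, with N4-C8 at 2.39 Å (bond order 0.12), N5-C1 at 2.22 Å (0.22).

Where does the transition state lie? The transition state comes at 44% of the stretch of the path in which the bonds change. How high does it stand? In the calculation, its height comes out as a barrier of 18.7 kcal/mol at B3LYP-D3(BJ)/def2-SVP in the gas phase, in electronic energy, above the complex of the two partners. Beside it stands a barrier of 23.7 kcal/mol at ωB97M-V/def2-TZVP//B3LYP-D3(BJ)/def2-SVP in the gas phase, in electronic energy, above the complex of the two partners.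

How far have the two forming bonds come at that point? The two forming bonds have made 37% of their change in bond order at the transition state, on average: by that measure (under 40% early, over 60% late) it is early; where it lies on the way, in per cent of the stretch, is another measure. The path has a single stage.

Attention then turns to N4-C8 and N5-C1 again. At 75% of the stretch of the path in which the bonds change, the electronic energy at B3LYP-D3(BJ)/def2-SVP in the gas phase is 7.8 kcal/mol above the complex of the two partners, with N4-C8 at 1.95 Å (bond order 0.58), N5-C1 at 1.58 Å (0.88). The path goes on beyond the point at 75% of that stretch: the energy there is still 22.8 kcal/mol above the minimum at the product end of the path. The computed step has a -15.0 kcal/mol reaction energy at B3LYP-D3(BJ)/def2-SVP in the gas phase, in electronic energy, between the minima at the two ends of the path.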